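What could be seen before any number existed? The forecaster had the drawn reaction `[H]/N=[CH:2]/[C:1](=C)[C:5](N)=O>>N[CH:5]=O.C=[C:1]=[C:2]=N`, the bonds that change, and the method; of the saddle point it had nothing. The reactant `[H]/N=[CH:2]/[C:1](=C)[C:5](N)=O` gives two products, `N[CH:5]=O` and `C=[C:1]=[C:2]=N`. Between the drawings C5-H2 forms, C2-H2 breaks and C5-C1 breaks. The reacting atoms C2, C1, C5 and H2 make a ring of four.

How high did the climb look from the drawings alone? The forecaster reasoned that a hydrogen bridging two carbons held apart by a third would have poor overlap and acute angles at the bridge. It reasoned that the carbon-carbon bond to be broken would be a strong one, and that the amide group would do nothing to ease the step. The forecaster expected the cumulated product to be electronically uncomfortable, so that the fragmentation should cost energy. The forecaster concluded that the transition state should be late. It expected C5-C1 to be stretched well beyond an ordinary single bond. It expected H2 to have left C2 by a moderate stretch only.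

What has to be known to test this? The geometry comes before anything else. At the saddle point the calculation gives 1.30 Å for C5-H2 and 1.83 Å for C2-H2 and 1.54 Å for C5-C1 at the transition state. Distances alone leave open what remains of each bond. For that a definition is needed: the bond orders are of Wiberg's kind, in the IAO basis and the charges are IAO charges, at B3LYP-D3(BJ)/def2-SVP on the data set's geometries. With it the calculation gives a bond order of 0.19 for C2-H2 at the transition state, and a bond order of 0.87 for C5-C1. On how far each has come: C2-H2 has made 80% of its change in bond order, and C5-C1 has made 11% of its change in bond order. For the new bond to hydrogen, C5-H2 has made 65% of its change in bond order. As a mean, on average the three forming and breaking bonds stand at 52% of their change in bond order. The calculation also gives a synchronicity of 0.61 at the transition state.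

Now the energies, and with them the question of what they are counted from: barriers are counted from the reactant as the data set optimised it on its own; unless something else is named they are given in electronic energy, in the gas phase, at B3LYP-D3/TZVP. The energies are the RGD1 data set's own, at B3LYP-D3/TZVP; the set assigned the saddle point to this reaction with a trained classifier and reports no path followed from it at a DFT level; bond orders and charges are ours, at B3LYP-D3(BJ)/def2-SVP on the data set's geometries. For the forward step the calculation gives a 93.7 kcal/mol barrier in electronic energy at B3LYP-D3/TZVP in the gas phase (above the reactant as the data set optimised it on its own). For the balance between the two sides it gives a reaction energy of 42.8 kcal/mol in electronic energy at B3LYP-D3/TZVP in the gas phase (between the molecules of the two sides, each as the data set optimised it on its own). For the back reaction it gives a reverse barrier of 50.9 kcal/mol in electronic energy at B3LYP-D3/TZVP in the gas phase (above the separate products, each as the data set optimised it on its own).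

What became of each guess? On the height: the blind forecast of 68.0 kcal/mol for the barrier in electronic energy at B3LYP-D3/TZVP in the gas phase (above the reactant as the data set optimised it on its own) came out 25.7 kcal/mol too low. On the bond from which the hydrogen departs: the blind forecast of 1.45 Å for C2-H2 at the transition state came out 0.38 Å too short. On the carbon-carbon bond: the forecast of 2.10 Å for C5-C1 came out 0.56 Å too long. On where the saddle point stands: the blind forecast that the transition state would be late does not hold: the saddle point is central.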